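`COc1c(OC)cc(cc1OC)C1/C(=N\O)[C@H](O)CC=1c1[c:8]c(OC[CH:2]=[CH2:4])c(OC)cc1`

What does it cost to join C8 to C2 in this molecule?

The step as drawn is `COc1c(OC)cc(cc1OC)C1/C(=N\O)[C@H](O)CC=1c1[c:8]c(OC[CH:2]=[CH2:4])c(OC)cc1>>[c:8]12[C@@H:2]([CH2:4])COc2c(ccc1C1C[C@@H](O)/C(=N/O)C=1c1cc(OC)c(OC)c(OC)c1)OC`.

As drawn, the step is an attack of an aryl radical on an allyl group that closes a five-membered ring.

Which bonds have to change? C8 is the radical carbon of the reactant, and C2-C8 forms. C4-C2 is the double bond of the allyl group, and it turns into a single bond. In the product the radical centre is the terminal methylene carbon C4.

Which groups stand around the reacting atoms? C8 lies between the ring carbon that bears the allyl oxygen and the ring carbon joined to the ring that carries the oxime group. C2 is bonded to the methylene carbon on that oxygen. The ring drawn in the product counts five atoms: two carbons of the benzene ring, the oxygen, a methylene carbon and the carbon that bears the terminal methylene radical.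

How long are the two changing bonds at the saddle point? The optimised structure shows C2-C8 measuring 2.38 Å at the transition state and C4-C2 measuring 1.34 Å in the transition structure.

What do these bonds measure on either side of it? Beside these stand C4-C2 measuring 1.32 Å in the path's first minimum and then C2-C8 measuring 1.52 Å at the end of the path, with a C4-C2 length of 1.48 Å at the path's product end.

How high is the climb? For the energies, counting starts at the minimum on the reactant side, in gas-phase electronic energy. The origin of both geometries and energies is OrbMol v2, which is a neural network potential. The step has a barrier of 2.0 kcal/mol. The path was followed from a single initial conformer.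

Where does the step finish? The calculation finds a reaction energy that comes to -34.6 kcal/mol between the path's two minima. The potential stands in for ωB97M-V in def2-TZVPD.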